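The bonds that have to be made and broken can be read from the labelled atoms of `CC(C)[C:4]#[N+:5][N-:3][C:7](C(F)(F)F)=[CH2:8]>>CC(C)[C:4]1=[N:5][N:3]=[C:7](C(F)(F)F)[CH2:8]1`. C4-C8 forms and the ring closes, and the drawing shows no bond breaking outright. C7-C8 drops to a single bond, N3-C7 rises to a double bond, and C4-N5 is drawn triple on the left and double on the right. The isopropyl group stands on C4 and the trifluoromethyl group on C7.

The step drawn here, read from left to right, is a 1,5-electrocyclisation of an N-vinyl nitrile imine.

How high is the barrier to this closure? Before that question has an answer, two others need one. Which kind of energy is meant, and where does the count begin? One saddle point can carry several numbers, all of them correct, so each number here has to state its terms.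

Energies are given in electronic energy at ωB97M-V/def2-TZVP//B3LYP-D3(BJ)/def2-SVP in the gas phase and a barrier is counted from the reactant at its lowest located minimum, unless something else is named. On that footing, the closure faces a barrier of 15.1 kcal/mol at ωB97M-V/def2-TZVP//B3LYP-D3(BJ)/def2-SVP in the gas phase, in electronic energy, above the reactant at its lowest located minimum.

What happens once the molecule is allowed to vibrate? Zero-point energy is the vibrational energy that a molecule keeps in its lowest vibrational state, and a bare electronic energy leaves it out. With this term included, the closure has a barrier of 14.0 kcal/mol at ωB97M-V/def2-TZVP//B3LYP-D3(BJ)/def2-SVP in the gas phase, in electronic energy with zero-point energy, above the reactant at its lowest located minimum.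

Enthalpy is the next kind to test. Here the step carries a barrier of 13.6 kcal/mol at ωB97M-V/def2-TZVP//B3LYP-D3(BJ)/def2-SVP in the gas phase, in enthalpy, above the reactant at its lowest located minimum. Measured against the electronic value, at B3LYP-D3(BJ)/def2-SVP in the gas phase, enthalpy in place of electronic energy lowers the barrier, counted from the reactant at its lowest located minimum, by 1.5 kcal/mol.

And free energy? The harmonic treatment gives the step a barrier of 14.8 kcal/mol at ωB97M-V/def2-TZVP//B3LYP-D3(BJ)/def2-SVP in the gas phase, in free energy (harmonic, 1 atm), above the reactant at its lowest located minimum. Set beside the electronic value, at B3LYP-D3(BJ)/def2-SVP in the gas phase, free energy (harmonic, 1 atm) in place of electronic energy moves the barrier, counted from the reactant at its lowest located minimum, by 0.3 kcal/mol: the two values count as about the same. The low modes are the next thing to question, and their treatment after Grimme brings a barrier of 14.5 kcal/mol at ωB97M-V/def2-TZVP//B3LYP-D3(BJ)/def2-SVP in the gas phase, in free energy (low modes after Grimme, 1 atm), above the reactant at its lowest located minimum.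

Does the standard state matter? The harmonic count on the other standard state comes to a barrier of 14.8 kcal/mol at ωB97M-V/def2-TZVP//B3LYP-D3(BJ)/def2-SVP in the gas phase, in free energy (harmonic, 1 M), above the reactant at its lowest located minimum. With the low modes after Grimme, the same change of state brings a barrier of 14.5 kcal/mol at ωB97M-V/def2-TZVP//B3LYP-D3(BJ)/def2-SVP in the gas phase, in free energy (low modes after Grimme, 1 M), above the reactant at its lowest located minimum.

One question remains about the barrier: does the starting point of the count matter? The path itself begins at a minimum of its own. Taken from there, the closure has a barrier of 16.2 kcal/mol at ωB97M-V/def2-TZVP//B3LYP-D3(BJ)/def2-SVP in the gas phase, in electronic energy, above the minimum at the reactant end of the path.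

Where does the step lead?

The step shows a -35.7 kcal/mol reaction energy at B3LYP-D3(BJ)/def2-SVP in the gas phase, in electronic energy, between the minima at the two ends of the path.

The closure has a -46.2 kcal/mol reaction energy at ωB97M-V/def2-TZVP//B3LYP-D3(BJ)/def2-SVP in the gas phase, in electronic energy, between the minima at the two ends of the path.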